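`C[SiH:2](C)[CH2:1]/[CH:7]=[CH:9]/c1ccc(Br)cc1>>C[SiH:2](C)[C@@H:9](c1ccc(Br)cc1)[CH:7]=[CH2:1]`

`CC(C)C/[CH:9]=[CH:7]/[CH2:1][SiH:2](C)C>>CC(C)C[C@H:9]([CH:7]=[CH2:1])[SiH:2](C)C`

Each of the two reactions drawn here, read from left to right, is a 1,3-silyl shift of an allylsilane.

The 4-bromophenyl member and the isobutyl member share one reacting frame: a silicon atom, Si2, bearing two methyl groups and one hydrogen, is bonded to the methylene carbon C1, C1 is bonded to C7, and C7 is joined by a double bond to C9. In both reactions the Si2-C9 bond forms and the Si2-C1 bond breaks, so the silicon ends up at the opposite end of the three-carbon chain. In the same step the C7-C9 bond drops to a single bond and the C1-C7 bond rises to a double bond. The two methyl groups and the hydrogen on silicon stay in place. The one group that is changed stands on C9, an atom that takes up a new bond. In the 4-bromophenyl member it is a benzene ring with a bromine atom para to the point of attachment. In the isobutyl member it is a branched four-carbon alkyl group, bonded through its methylene carbon. Each product is a silane in which C9 carries the silicon, a hydrogen, the varied group and a terminal vinyl group made up of C7 and C1.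

Each structure is optimised at B3LYP-D3(BJ)/def2-SVP, and the harmonic frequencies are computed on it at the same level; every barrier below is computed at B3LYP-D3(BJ)/def2-SVP in the gas phase; the zero of both barriers is the reactant at its lowest located minimum; which barrier is the lower is said only for gaps over 1.0 kcal/mol; for the free energies every molecule counts as an ideal gas at 1 atm and 298.15 K. In electronic energy one finds a barrier of 47.8 kcal/mol for the 4-bromophenyl member and of 51.3 kcal/mol for the isobutyl member; between the two lies a gap of 3.5 kcal/mol, the 4-bromophenyl member being the lower. The 4-bromophenyl member comes to a barrier of 48.4 kcal/mol in free energy, the isobutyl member to one of 51.3 kcal/mol: the 4-bromophenyl member has the lower barrier, by 2.9 kcal/mol. The 4-bromophenyl member's barrier moves by +0.6 kcal/mol from electronic energy to free energy, the isobutyl member's by 0.0 kcal/mol; taken as the isobutyl member's barrier less the 4-bromophenyl member's, the gap is +3.5 kcal/mol in electronic energy and +2.9 kcal/mol in free energy, a move of 0.6 kcal/mol. Among 257 counted pairs that 198 reactions of the class form, the median size of a barrier's move is 0.4 kcal/mol, that of a gap's move 0.3 kcal/mol; 0.6 kcal/mol or less is the move of eight gaps in ten; where the gap is called in electronic energy, in 166 pairs, the order holds in free energy in 153, turns in none and is too close to call in 13; the count takes in this pair too. Where a further pair of the class comes in, take the gap in electronic energy as the estimate of the gap in free energy, usually to within 0.6 kcal/mol; the barriers themselves move somewhat further: 0.4 kcal/mol in the median against 0.3 kcal/mol, less than twice as far; these numbers are on the change of the kind of energy alone, not on how true the harmonic treatment is. For this pair the gap's move is 0.6 kcal/mol: within the 0.6 kcal/mol that covers eight cases of ten; the 4-bromophenyl member has the lower barrier in electronic energy and in free energy alike: the order holds.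

How often such an estimate holds was counted on some computed cases of the class; for further cases it may hold less often.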